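Note to self: read the drawing before any number. The reaction is `C[C@H:7]1[O:3][CH:5]=[C:4]1Cl>>C/[CH:7]=[C:4](\Cl)[CH:5]=[O:3]`. On the left, C7 carries a methyl group and a hydrogen and is a stereocentre. Its neighbour C4 carries the chlorine, C5 carries one hydrogen, and O3 has no substituent and links C7 to C5. The left side is a four-membered ring of one oxygen and three carbons, with one carbon-carbon double bond in it. On the right the ring is gone: the chain runs from the methyl group through C7, C4 and C5 to O3, with the chlorine still on C4 and a hydrogen still on C5. Reading left to right, O3-C7 breaks. O3-C5 rises to a double bond, C4-C7 rises to a double bond, and C5-C4 drops to a single bond.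

The step drawn here, read from left to right, is a four-electron ring opening of a 2H-oxete.

Open questions for these notes: how high is the saddle point between the two structures, and how far does that number differ from level to level? And what happens to the reaction energy across the same levels?

The saddle point and the minima on both sides were optimised at B3LYP-D3(BJ)/def2-SVP. Every other level here is a single point on those geometries. Barriers are counted from the reactant at its lowest located minimum; unless something else is named they are given in electronic energy, in the gas phase, at B3LYP-D3(BJ)/def2-SVP. The step has a barrier in electronic energy above the reactant at its lowest located minimum at B3LYP-D3(BJ)/def2-SVP in the gas phase that comes to 23.3 kcal/mol.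

Staying with the basis set of the geometry, a single point gives a barrier in electronic energy above the reactant at its lowest located minimum at PBE0-D3(BJ)/def2-SVP//B3LYP-D3(BJ)/def2-SVP in the gas phase that comes to 26.9 kcal/mol. The same basis set with another functional shows a barrier in electronic energy above the reactant at its lowest located minimum at ωB97X-D/def2-SVP//B3LYP-D3(BJ)/def2-SVP in the gas phase that comes to 27.9 kcal/mol. Keeping that functional and changing the basis set, the calculation has a barrier in electronic energy above the reactant at its lowest located minimum at ωB97X-D/6-311+G(d,p)//B3LYP-D3(BJ)/def2-SVP in the gas phase that comes to 26.2 kcal/mol. The remaining level brings another functional and another basis set, and with it the step has a barrier in electronic energy above the reactant at its lowest located minimum at M06-2X/def2-TZVP//B3LYP-D3(BJ)/def2-SVP in the gas phase that comes to 29.3 kcal/mol.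

Now the two ends of the step, in the same order of levels. The starting entry is a reaction energy of -30.4 kcal/mol in electronic energy between the separate, relaxed molecules of the two sides at B3LYP-D3(BJ)/def2-SVP in the gas phase. The first single point comes with a reaction energy of -25.9 kcal/mol in electronic energy between the separate, relaxed molecules of the two sides at PBE0-D3(BJ)/def2-SVP//B3LYP-D3(BJ)/def2-SVP in the gas phase. Next stands a reaction energy of -26.8 kcal/mol in electronic energy between the separate, relaxed molecules of the two sides at ωB97X-D/def2-SVP//B3LYP-D3(BJ)/def2-SVP in the gas phase. With the basis set changed, the entry is a reaction energy of -27.4 kcal/mol in electronic energy between the separate, relaxed molecules of the two sides at ωB97X-D/6-311+G(d,p)//B3LYP-D3(BJ)/def2-SVP in the gas phase. The remaining level closes the series with a reaction energy of -25.9 kcal/mol in electronic energy between the separate, relaxed molecules of the two sides at M06-2X/def2-TZVP//B3LYP-D3(BJ)/def2-SVP in the gas phase.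

Back to the saddle point: what is the shift of each single point against the level of the geometry? Taking the first single point, in electronic energy in the gas phase, the change from B3LYP-D3(BJ)/def2-SVP to PBE0-D3(BJ)/def2-SVP//B3LYP-D3(BJ)/def2-SVP raises the barrier, counted from the reactant at its lowest located minimum, by 3.6 kcal/mol. For the next one on the same basis set, in electronic energy in the gas phase, the change from B3LYP-D3(BJ)/def2-SVP to ωB97X-D/def2-SVP//B3LYP-D3(BJ)/def2-SVP raises the barrier, counted from the reactant at its lowest located minimum, by 4.6 kcal/mol. With the basis set changed on that functional, in electronic energy in the gas phase, the change from B3LYP-D3(BJ)/def2-SVP to ωB97X-D/6-311+G(d,p)//B3LYP-D3(BJ)/def2-SVP raises the barrier, counted from the reactant at its lowest located minimum, by 2.8 kcal/mol. And for the remaining level, in electronic energy in the gas phase, the change from B3LYP-D3(BJ)/def2-SVP to M06-2X/def2-TZVP//B3LYP-D3(BJ)/def2-SVP raises the barrier, counted from the reactant at its lowest located minimum, by 5.9 kcal/mol.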